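A: Which groups sit at the reacting atoms of this step, and what does the drawing tell me about the bonds that change?

B: Start from the drawing: `CC(=O)[N-:7][N+:3](C)=[CH2:8].CO[C:2]#[CH:1]>>CO[C:2]1=[CH:1][N:7](C(C)=O)[N:3](C)[CH2:8]1`. As drawn, from left to right, this step is a 1,3-dipolar cycloaddition of an azomethine imine to an alkyne. In the molecule `[CH2:8]=[N+:3](C)[N-:7]C(C)=O`, N7 bears the formal negative charge and an acetyl group, and its neighbour N3 bears the formal positive charge and a methyl group. N3 is double-bonded to C8, a methylene end with two hydrogens. The partner `[CH:1]#[C:2]OC` has a methoxy group on C2, attached through its oxygen, and one hydrogen on C1. On the product side stands one neutral molecule, `CO[C:2]1=[CH:1][N:7](C(C)=O)[N:3](C)[CH2:8]1`, with a five-membered ring. Two new bonds appear there: C8-C2 forms between the methylene end and the carbon with the methoxy group, and N7-C1 forms between the nitrogen with the acetyl group and the carbon with the hydrogen. No bond is lost outright in the drawing; two bonds lose order instead. The double bond C8-N3 drops to a single bond. The triple bond C2-C1 becomes a double bond.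

Only the level of the energy changes: the geometries are those of B3LYP-D3(BJ)/def2-SVP; the comparison is of electronic energies in the gas phase; a reaction energy is the difference between the separate, relaxed molecules of the two sides. This step's reaction energy is -64.8 kcal/mol at B3LYP/def2-SVP and -71.7 kcal/mol at B3LYP-D3(BJ)/def2-SVP: the reaction energy shifts by -6.9 kcal/mol. Within the class, over 137 counted steps, the median shift is -7.9 kcal/mol and eight of ten fall between -9.4 kcal/mol and -6.8 kcal/mol; among those counted, this step lies inside that span. As to a further step of the class, the reaction energy at B3LYP-D3(BJ)/def2-SVP is estimated as the one at B3LYP/def2-SVP less 7.9 kcal/mol, allowing 1.5 kcal/mol, that span's farthest reach from its median; the margin is on the shift between the two levels alone, not on how accurate either level is. For this step the rule yields -64.8 kcal/mol less 7.9 kcal/mol, that is -72.7 kcal/mol; the value computed at B3LYP-D3(BJ)/def2-SVP is -71.7 kcal/mol, 1.0 kcal/mol away, inside the margin.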